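I start where the forecaster started, with nothing but the drawing of `[H]/N=[C:9](/[NH:4][N:7]=O)[CH3:8]`. The forecaster pictured the methyl carbon as a bridge between its old and its new partner. It reasoned that a saturated carbon would bridge poorly and would be weakly bound on both sides. That penalty was expected to weigh heaviest in the barrier. The forecaster thought that the nitroso nitrogen and a weak nitrogen-nitrogen bond would give some help. It reasoned that the imine nitrogen would push electron density toward the carbon as the methyl group departs. The products should be stable closed-shell molecules, so the forecaster judged that the step would cost little overall. Even with that help, the forecaster expected the bridged methyl group to set the height of the barrier. The forecaster assumed that breaking and forming would run side by side, so the saddle point should be central. The methyl carbon should then sit about equally distant from both partners. The forming bond was expected to be somewhat longer than the breaking one.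

Now I go through the structures myself. What must happen? I read it off the drawing. C8 is the methyl carbon. It sits on C9. C9 also carries the imine nitrogen and N4. N4 carries N7, and N7 carries the oxygen. The products are `[CH3:8][N:7]=O` and `N=[C:9]=[NH:4]`. In the one, the methyl carbon is bound to the nitroso nitrogen. In the other, C9 stands between two nitrogens. I commit to the list. C8-N7 forms. C8-C9 breaks. N4-N7 breaks. The four reacting atoms are C8, C9, N4 and N7, and they close a ring of four at the saddle point.

Geometry next. I take the bond that forms. The optimised saddle point has a C8-N7 distance of 2.17 Å at the transition state, and the finished bond shows a C8-N7 distance of 1.47 Å at the product end of the path. On that distance: the blind forecast of 2.15 Å for C8-N7 at the transition state is 0.02 Å shorter than the calculated value and counts as a hit.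

Then the bond to the old partner. It starts from a C8-C9 distance of 1.50 Å at the reactant end of the path, and the saddle point shows a C8-C9 distance of 2.13 Å at the transition state. The forecast of 2.05 Å for C8-C9 is 0.08 Å shorter than the calculated value and counts as a hit.

The nitrogen-nitrogen bond completes the ring. In the calculation I find an N4-N7 distance of 1.34 Å at the reactant end of the path and then an N4-N7 distance of 1.88 Å at the transition state.

What moves at the top? The saddle point carries a single imaginary frequency of 565i cm-1. Within that mode, C8-C9 makes up 71% of the stretching of the three forming and breaking bonds in the imaginary mode.

How far has each bond come? I need a convention here: bond orders are Wiberg bond orders in the IAO basis and charges are IAO charges, at B3LYP-D3(BJ)/def2-SVP. By that measure, C8-N7 has made 38% of its change in bond order at the transition state, and C8-C9 has made 63% of its change in bond order. For the third bond, N4-N7 has made 62% of its change in bond order. Over the whole set, the three forming and breaking bonds have made 54% of their change in bond order on average. The same analysis yields a synchronicity of 0.85 at the transition state. As for where the saddle point lies, the blind forecast that the transition state would be central holds: this is a central transition state.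

Now the energy. One convention before any value: barriers are counted from the minimum at the reactant end of the path; unless something else is named they are given in electronic energy, in the gas phase, at M06-2X/def2-TZVP//B3LYP-D3(BJ)/def2-SVP. I look at the two ends. The fragmentation comes with a reaction energy of 17.9 kcal/mol in electronic energy between the minima at the two ends of the path at M06-2X/def2-TZVP//B3LYP-D3(BJ)/def2-SVP in the gas phase. At this level, the step costs more overall than the forecaster expected. Then the height. A second functional on the same geometries gives a barrier of 84.7 kcal/mol in electronic energy above the minimum at the reactant end of the path at ωB97M-V/def2-TZVP//B3LYP-D3(BJ)/def2-SVP in the gas phase. The reference calculation arrives at a barrier of 85.2 kcal/mol in electronic energy above the minimum at the reactant end of the path at M06-2X/def2-TZVP//B3LYP-D3(BJ)/def2-SVP in the gas phase. Against that value, the blind forecast of 58.0 kcal/mol for the barrier in electronic energy above the minimum at the reactant end of the path at M06-2X/def2-TZVP//B3LYP-D3(BJ)/def2-SVP in the gas phase lies 27.2 kcal/mol under the calculated value.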